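`N[C:8](N)=[C:3](N)C[C:2](O)=[O:7]`

Which bonds have to be made and broken between C2, C3, C8 and O7 in `N[C:8](N)=[C:3](N)C[C:2](O)=[O:7]>>N[C:8]1(N)[O:7][C@@:2]2(O)C[C@:3]21N`, and what does the barrier of this step come to?

The bonds that change in this step: a carbon-carbon bond forms, a carbon-oxygen bond forms, a carbon-carbon double bond becomes a single bond and a carbon-oxygen double bond becomes a single bond; the members of its class, steps that start from one molecule, drawn from a public data set and recomputed here, share this pattern. The sorting looks at the changing bonds and at which of them share an atom, at nothing beyond in the molecule; the members hold up to 9 non-hydrogen atoms.

Let us go through the bonds by their labels. C2-C3 forms between the carboxyl carbon and one alkene carbon, and C8-O7 forms between the other alkene carbon and the carbonyl oxygen. Nothing breaks outright: C8-C3 drops to a single bond and C2-O7 drops to a single bond. The reactant is one open-chain molecule, an acid whose carboxyl group is tied through a methylene group to an alkene carrying three amino groups. C8 carries two of these amino groups and C3 the third. C3 also holds the methylene carbon, which links it to C2, and C2 bears the hydroxyl group and the double bond to O7. At the saddle point the reacting atoms C2, C3, C8 and O7 form a ring of four atoms. The product is bicyclic: a three-membered carbon ring of C2, C3 and the methylene carbon shares C2-C3 with a four-membered ring that holds O7. C8 now bears two amino groups and O7, C2 bears a hydroxyl group and O7, and C3 bears an amino group.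

Measured from the minimum at the reactant end of the path, the two barriers share one level, B3LYP-D3(BJ)/def2-SVP in the gas phase, which also gave geometries and harmonic frequencies; in this class one molecule passes through the saddle point. Vibrations keep half a quantum each even at absolute zero: the zero-point energy; its change on the way to the saddle point goes into the barrier. The electronic barrier of this step, 57.9 kcal/mol, becomes 56.4 kcal/mol with zero-point energy: the correction amounts to -1.5 kcal/mol. In the 107 steps counted for this class the median correction is -1.6 kcal/mol, four in five from -2.5 kcal/mol to -1.0 kcal/mol; this step's correction lies inside that range. The rule to carry over: electronic barrier less 1.6 kcal/mol gives the barrier with zero-point energy, within 0.9 kcal/mol for at least four in five counted steps. 57.9 kcal/mol less 1.6 kcal/mol leaves 56.3 kcal/mol; computed: 56.4 kcal/mol; the gap, 0.1 kcal/mol, lies inside the margin.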